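`[N-:2]=[N+:7]=[O:3].COC(OC)/[CH:9]=[CH:6]/C>>COC(OC)[C@@H:9]1[O:3][N:7]=[N:2][C@H:6]1C`

`[N-:2]=[N+:7]=[O:3].C/[CH:6]=[CH:9]/CC#N>>C[C@H:6]1[N:2]=[N:7][O:3][C@@H:9]1CC#N`

One class holds both reactions shown: taken from left to right as drawn, either one is a 1,3-dipolar cycloaddition of nitrous oxide to an alkene.

Both reactions have nitrous oxide on the left-hand side, with N7 as the central atom between N2 and O3, and beside it an alkene with a double bond between C6 and C9 and a methyl group on C6. Each right-hand side is one molecule, a ring of five atoms joined in the sequence O3, N7, N2, C6, C9, with C9 bonded back to O3. The right-hand side has two bonds that the left-hand side has not: O3-C9 forms and N2-C6 forms. C9-C6 drops to a single bond, and O3-N7 drops to a single bond.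

The group that is changed stands on C9. In the dimethoxymethyl member it is a carbon bearing two methoxy groups and one hydrogen; in the cyanomethyl member it is a methylene carbon bearing a cyano group. On the left-hand side of each member this group sits on an alkene carbon, and on the right-hand side it sits on the same atom, now a ring carbon bonded to O3. The methoxy groups and the cyano group themselves stand on the carbon next to C9, an atom outside the ring.

Only the kind of energy changes; level and medium stay B3LYP-D3(BJ)/def2-SVP and the gas phase; either member's reaction energy is a difference between the separate, relaxed molecules of the two sides: right-hand side less left-hand side; which member has the lower, that is the more negative, reaction energy is said only for differences above 1.0 kcal/mol; neither kind of energy has structures of its own: structures and harmonic frequencies are those of B3LYP-D3(BJ)/def2-SVP; each free energy is that of ideal gases at 1 atm and 298.15 K; a product that is one molecule has less free motion than the two reactants had, and only the free energy counts that loss of entropy. In electronic energy, -10.9 kcal/mol is computed as the reaction energy of the dimethoxymethyl member, -8.5 kcal/mol as that of the cyanomethyl member: a difference of 2.4 kcal/mol, and the dimethoxymethyl member lies lower. Taken in free energy, the reaction energy is 3.5 kcal/mol in the dimethoxymethyl member's case and 5.8 kcal/mol in the cyanomethyl member's: the dimethoxymethyl member is lower in reaction energy by 2.3 kcal/mol. The cyanomethyl member's reaction energy less the dimethoxymethyl member's equals the energy of an exchange on paper, in which the cyanomethyl member's reaction runs forwards and the dimethoxymethyl member's backwards. The shifts from electronic energy to free energy are +14.4 kcal/mol (the dimethoxymethyl member) and +14.3 kcal/mol (the cyanomethyl member); with its sign, the difference is +2.4 kcal/mol before and +2.3 kcal/mol after the change, 0.1 kcal/mol apart. The count for this class covers 242 pairs built from 211 reactions: a pair's difference changes by a median of 0.4 kcal/mol, against 14.5 kcal/mol for a reaction energy alone, both as sizes; in eight pairs out of ten the change is 0.9 kcal/mol or less; a lower member is named in electronic energy in 177 pairs; in free energy that member stays lower in 162, gives way in none, and the call is too close in 15; this pair is one of the pairs counted for the class. If a pair is a new one of this class, take the difference in free energy to be its value in electronic energy: within 0.9 kcal/mol of that value eight times out of ten; the lower member stays the lower in 162 of 177 pairs that can be ranked; a difference changes by 0.4 kcal/mol in the median, a reaction energy on its own shifts by 14.5 kcal/mol: at least twice as much; whether the harmonic treatment is right in itself, these counts do not say. This pair's own difference changes by 0.1 kcal/mol between the two settings, within the rule's 0.9 kcal/mol; and the dimethoxymethyl member keeps the lower reaction energy from electronic energy to free energy.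

How often such an estimate holds was counted on some computed cases of the class; for further cases it may hold less often.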